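`C[C:7](=O)[C:3](N)(N)C[C:9](N)=[O:6]`

The bonds to be made and broken all run among C3, C7, C9 and O6 in `C[C:7](=O)[C:3](N)(N)C[C:9](N)=[O:6]>>C[C:7](=O)[O:6][C@:9]1(N)C[C:3]1(N)N`. The steps of one class all share one pattern of changing bonds between the same elements; in this step a carbon-carbon bond forms, a carbon-oxygen bond forms, a carbon-carbon bond breaks and a carbon-oxygen double bond becomes a single bond; the members are steps that start from one molecule, taken from two public data sets and computed anew. Membership goes by the changing bonds and by which of them share an atom, not by what else the molecule bears; the largest member has 10 non-hydrogen atoms.

The reactant is an open chain of five carbons, with a methyl ketone at one end and a primary amide at the other. C7 is the ketone carbon: it bears the methyl group and its own doubly bonded oxygen, and it is joined to C3. C3 bears two amino groups and is linked through one methylene carbon to C9. C9 is the amide carbon, bearing an amino group and the doubly bonded O6. None of these four reacting atoms carries a hydrogen.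

C3-C9 forms and closes a three-membered ring with the methylene carbon. C3-C7 breaks, which takes the acetyl unit off C3. C7-O6 forms, which puts that unit on O6, and C9-O6 drops to a single bond. At the saddle point, the reacting atoms C3, C7, O6 and C9 form a ring of four atoms.

The product is an isomer of the reactant and a cyclopropane. C7 is now an ester carbon, bonded to O6 in place of C3. C9, the former amide carbon, is now a stereocentre with four single bonds, and it bears the ester oxygen O6 and an amino group on the new ring.

On geometries from B3LYP-D3(BJ)/def2-SVP throughout: electronic energies in the gas phase, with barriers from the minimum at the reactant end of the path. At B3LYP-D3(BJ)/def2-SVP this step's barrier is 70.8 kcal/mol, at ωB97M-V/def2-TZVP 74.6 kcal/mol: a move by +3.8 kcal/mol. Of its class 119 steps are computed alike: for them that move has a median of -0.3 kcal/mol, and eight of ten lie between -3.0 kcal/mol and +3.2 kcal/mol: this step lies over the upper end of that span. A small median move, -0.3 kcal/mol: the allowance is what to mind; the barrier at ωB97M-V/def2-TZVP of a next step computed alike is estimated by its barrier at B3LYP-D3(BJ)/def2-SVP with the class's median added, give or take 3.5 kcal/mol: it held in eight of ten or more of these steps. For this step the sum of 70.8 kcal/mol and the median is 70.5 kcal/mol; the barrier at ωB97M-V/def2-TZVP is 74.6 kcal/mol, 4.1 kcal/mol away, outside the allowance; without the median the distance is 3.8 kcal/mol; for this one step adding the median widens the miss. This step is itself among the 119 steps counted.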